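`O=[C:3](O)[CH3:5].C[NH:1]C`

Two methyl groups and one hydrogen, H1, sit on N1, while C3 carries a carbonyl oxygen, a hydroxyl group and the methyl carbon C5 in the reaction as drawn: `O=[C:3](O)[CH3:5].C[NH:1]C>>C[N:1](C)[C:3](=O)O.[CH4:5]`. The steps classed with this one are steps that start from two molecules, taken from a public data set and computed anew; they share one pattern of bonds with it: a carbon-hydrogen bond forms, a carbon-nitrogen bond forms, a carbon-carbon bond breaks and a hydrogen-nitrogen bond breaks. In the steps of one class the same bonds change and the same ones share an atom; the members have at most 10 non-hydrogen atoms. The molecule `[CH3:5][C:3](=O)O` is acetic acid, a carboxylic acid whose carboxyl carbon C3 is joined directly to the methyl carbon C5, and C5 bears three hydrogens. The molecule `C[NH:1]C` is dimethylamine, a secondary amine, and N1-H1 is its one bond from nitrogen to hydrogen. Four bonds change in this step. The C5-C3 bond breaks, separating the methyl carbon from the carboxyl carbon, and the N1-H1 bond breaks on the amine side. The N1-C3 bond forms between the amine nitrogen and the carboxyl carbon, and the H1-C5 bond forms between the amine's hydrogen and the methyl carbon. At the saddle point N1, H1, C5 and C3 make up a ring of four atoms. What is new in `C[N:1](C)[C:3](=O)O`, dimethylcarbamic acid, is that N1 bears C3 where it bore H1, and C3 bears N1 where it bore C5. What is new in `[CH4:5]`, methane, is the former H1 on C5, which now carries four hydrogens and no carbon. Measured from the separated molecules, the two barriers share one level, B3LYP-D3(BJ)/def2-SVP in the gas phase, which also gave geometries and harmonic frequencies; in this class two molecules meet at the saddle point. Vibrations keep half a quantum each even at absolute zero: the zero-point energy; its change on the way to the saddle point goes into the barrier. This step has an electronic barrier of 63.9 kcal/mol; with zero-point energy it stands at 61.4 kcal/mol: a correction of -2.5 kcal/mol. In the 88 steps counted for this class the median correction is -1.9 kcal/mol, four in five from -2.9 kcal/mol to -0.5 kcal/mol; this step's correction lies inside that range. For a further step of the class: its electronic barrier less 1.9 kcal/mol, margin 1.4 kcal/mol: enough in at least four of five counted steps. On this step the rule predicts 62.0 kcal/mol, the calculation finds 61.4 kcal/mol, 0.6 kcal/mol away, inside the margin.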